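`C[Si](C)(C)[N:5]=[N+:3]=[N-:7].C/[CH:9]=[CH:4]/C#N`

Five atoms carry every change in this step: N5, N3 and N7 of the azide `C[Si](C)(C)N=[N+]=[N-]`, and C4 and C9 of the alkene `C/C=C/C#N`. At the saddle point these reacting atoms form a ring of five. With labels the reaction is `C[Si](C)(C)[N:5]=[N+:3]=[N-:7].C/[CH:9]=[CH:4]/C#N>>C[Si](C)(C)[N:5]1[N:3]=[N:7][C@H:9](C)[C@H:4]1C#N`.

What can be read from the drawings alone? N5 bears the trimethylsilyl group, N3 is the central nitrogen with the positive formal charge, and N7 is the terminal nitrogen with the negative one. C4 bears the cyano group and C9 the methyl group. N5-C4 forms and N7-C9 forms, which closes the heterocycle `C[C@H:9]1[N:7]=[N:3][N:5]([Si](C)(C)C)[C@@H:4]1C#N`. The bond C4-C9 drops to a single bond, and N5-N3 drops to a single bond as well. The silyl group and the cyano group thus end up on neighbouring ring atoms.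

The drawings give no height for the barrier. Before any figure is quoted, what has to be settled about it? A convention: unless something else is named, an energy here is an electronic energy at B3LYP-D3(BJ)/def2-SVP in the gas phase, and a barrier is counted from the separated molecules. The saddle point and the minima on both sides were optimised at B3LYP-D3(BJ)/def2-SVP, and each other level is a single point on those structures.

How firmly does the height of the barrier depend on the level that is named with it? Which way does each change of level move it, and by how much?

Take the same basis set with another functional to begin with: going from B3LYP-D3(BJ)/def2-SVP to PBE0-D3(BJ)/def2-SVP//B3LYP-D3(BJ)/def2-SVP, in electronic energy in the gas phase, moves the barrier, counted from the separated molecules, by 0.6 kcal/mol, which counts as about the same. Next, how does the step respond when the starting functional is kept? Here going from B3LYP-D3(BJ)/def2-SVP to B3LYP-D3(BJ)/def2-TZVP//B3LYP-D3(BJ)/def2-SVP, in electronic energy in the gas phase, raises the barrier, counted from the separated molecules, by 4.8 kcal/mol. What of the remaining two levels? For one of them, going from B3LYP-D3(BJ)/def2-SVP to M06-2X/def2-TZVP//B3LYP-D3(BJ)/def2-SVP, in electronic energy in the gas phase, raises the barrier, counted from the separated molecules, by 8.4 kcal/mol. For the other, going from B3LYP-D3(BJ)/def2-SVP to ωB97M-V/def2-TZVP//B3LYP-D3(BJ)/def2-SVP, in electronic energy in the gas phase, raises the barrier, counted from the separated molecules, by 6.0 kcal/mol.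

Where do the barriers themselves stand? The single point for the first change of level yields a barrier of 14.9 kcal/mol in electronic energy above the separated molecules at PBE0-D3(BJ)/def2-SVP//B3LYP-D3(BJ)/def2-SVP in the gas phase. The second comes out as a barrier of 20.3 kcal/mol in electronic energy above the separated molecules at B3LYP-D3(BJ)/def2-TZVP//B3LYP-D3(BJ)/def2-SVP in the gas phase. The third has a barrier of 23.9 kcal/mol in electronic energy above the separated molecules at M06-2X/def2-TZVP//B3LYP-D3(BJ)/def2-SVP in the gas phase. For the fourth the calculation finds a barrier of 21.5 kcal/mol in electronic energy above the separated molecules at ωB97M-V/def2-TZVP//B3LYP-D3(BJ)/def2-SVP in the gas phase.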